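The reactant `C[Si:9](C)(C)[C@H:7]1[CH:1]=[CH:4][CH:8]=[C:5]1[N+](=O)[O-]` is a five-membered carbon ring carrying a trimethylsilyl group and a nitro group. The trimethylsilyl group sits on C7, the saturated ring carbon, and the nitro group sits on the neighbouring C5, so the two groups stand on adjacent ring atoms. The step drawn here, read from left to right, is a [1,5]-sigmatropic shift of a silyl group around a cyclopentadiene ring. Silicon must leave C7 for its other neighbour C1: the Si9-C1 bond forms and the Si9-C7 bond breaks. C7-C5 and C4-C8 rise to double bonds, while C1-C4 and C8-C5 drop to single bonds. In the product `C[Si:9](C)(C)[C@H:1]1[CH:4]=[CH:8][C:5]([N+](=O)[O-])=[CH:7]1` the silyl group sits on C1, with C7 between it and the nitro-bearing C5.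

The forecaster reasoned that a large, polarisable silicon could bridge two ring carbons at the saddle point. The forecaster expected anionic character on the ring and partial cationic character on the silyl fragment. It reasoned that the nitro group would delocalise that negative charge and should lower the barrier against the unsubstituted ring. For the balance between the two sides, two opposing effects were expected. The forecaster pictured the silyl methyl groups pressing against the nitro oxygens in the reactant and expected that contact to ease with silicon one carbon further from C5. It reasoned that the nitro group would lose some conjugation on moving from the end of the diene to an inner position. The forecaster concluded that the first effect would slightly outweigh the second and that the step would run mildly downhill.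

Now for the height of the climb. What follows is electronic energy at ωB97M-V/def2-TZVP on geometries from B3LYP-D3(BJ)/def2-SVP in the gas phase wherever nothing else is named, with each barrier counted from the reactant at its lowest located minimum. The calculation finds a barrier of 11.4 kcal/mol in electronic energy above the reactant at its lowest located minimum at ωB97M-V/def2-TZVP//B3LYP-D3(BJ)/def2-SVP in the gas phase. The blind forecast of 12.0 kcal/mol for the barrier in electronic energy above the reactant at its lowest located minimum at ωB97M-V/def2-TZVP//B3LYP-D3(BJ)/def2-SVP in the gas phase came out 0.6 kcal/mol too high, which counts as a hit.

The same saddle point can be quoted in other kinds of energy. With zero-point energy included, the calculation has a barrier of 11.3 kcal/mol in electronic energy with zero-point energy above the reactant at its lowest located minimum at ωB97M-V/def2-TZVP//B3LYP-D3(BJ)/def2-SVP in the gas phase. Enthalpy brings a barrier of 10.8 kcal/mol in enthalpy above the reactant at its lowest located minimum at ωB97M-V/def2-TZVP//B3LYP-D3(BJ)/def2-SVP in the gas phase. The harmonic treatment yields a barrier of 11.6 kcal/mol in free energy (harmonic, 1 atm) above the reactant at its lowest located minimum at ωB97M-V/def2-TZVP//B3LYP-D3(BJ)/def2-SVP in the gas phase. The free energy of activation is the difference in free energy between the saddle point and the reactant, and it is the quantity that enters the rate of a step. The molar standard state gives a barrier of 11.6 kcal/mol in free energy (harmonic, 1 M) above the reactant at its lowest located minimum at ωB97M-V/def2-TZVP//B3LYP-D3(BJ)/def2-SVP in the gas phase. Treating the low modes after Grimme leads to a barrier of 11.7 kcal/mol in free energy (low modes after Grimme, 1 atm) above the reactant at its lowest located minimum at ωB97M-V/def2-TZVP//B3LYP-D3(BJ)/def2-SVP in the gas phase. The same treatment in the molar standard state gives a barrier of 11.7 kcal/mol in free energy (low modes after Grimme, 1 M) above the reactant at its lowest located minimum at ωB97M-V/def2-TZVP//B3LYP-D3(BJ)/def2-SVP in the gas phase.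

The level of theory is the next variable, and on the geometries optimised at B3LYP-D3(BJ)/def2-SVP, the saddle point's and those of the minima on both sides, the barrier in electronic energy above the reactant at its lowest located minimum in the gas phase comes to 13.6 kcal/mol at B3LYP-D3(BJ)/def2-SVP, 13.2 kcal/mol at B3LYP-D3(BJ)/def2-TZVP, 13.2 kcal/mol at ωB97X-D/6-311+G(d,p) and 11.4 kcal/mol at ωB97M-V/def2-TZVP. Taken against the level of the geometries, going from B3LYP-D3(BJ)/def2-SVP to B3LYP-D3(BJ)/def2-TZVP//B3LYP-D3(BJ)/def2-SVP, in electronic energy in the gas phase, moves the barrier, counted from the reactant at its lowest located minimum, by 0.4 kcal/mol, which counts as about the same. Going from B3LYP-D3(BJ)/def2-SVP to ωB97X-D/6-311+G(d,p)//B3LYP-D3(BJ)/def2-SVP, in electronic energy in the gas phase, moves the barrier, counted from the reactant at its lowest located minimum, by 0.4 kcal/mol, which counts as about the same.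

There remains the balance between the two sides of the step, where the calculation places a reaction energy of 0.6 kcal/mol in electronic energy between the separate, relaxed molecules of the two sides at ωB97M-V/def2-TZVP//B3LYP-D3(BJ)/def2-SVP in the gas phase. The blind forecast of -2.0 kcal/mol for the reaction energy in electronic energy between the separate, relaxed molecules of the two sides at ωB97M-V/def2-TZVP//B3LYP-D3(BJ)/def2-SVP in the gas phase came out 2.6 kcal/mol too low.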